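Trace the reaction of `C#[N+][N-]c1ccccc1` with `C[C@@H](C=O)C(F)F` along its path, and say where its transition state lies and how high its barrier is.

The reactant end of the path holds the two partners as drawn, and the whole step is written as `c1ccc([N-:1][N+:2]#[CH:8])cc1.C[C@H](C(F)F)[CH:4]=[O:3]>>C[C@H](C(F)F)[C@@H:4]1[N:1](c2ccccc2)[N:2]=[CH:8][O:3]1`. The step drawn here, read from left to right, is a 1,3-dipolar cycloaddition of a nitrile imine to a carbonyl group.

In `[CH:8]#[N+:2][N-:1]c1ccccc1`, N1 carries the phenyl ring and a formal negative charge, N2 carries a formal positive charge, and C8, which bears one hydrogen, is joined to N2 by a triple bond. In `C[C@@H]([CH:4]=[O:3])C(F)F`, C4 bears one hydrogen and a side-chain carbon with a methyl and a difluoromethyl group, and C4 is joined to O3 by a double bond. Comparing the two sides of the drawing, two bonds form: C8-O3 and N1-C4. C8-N2 drops to a double bond, and O3-C4 drops to a single bond. N1 and N2 remain joined, and N1 keeps its phenyl ring. C8 keeps its hydrogen and is now bonded to both N2 and O3. The atoms C4, N1, N2, C8 and O3 are linked in one ring of five atoms, and the drawn product carries no formal charges. The drawing of the product gives C4 a defined configuration, and the side-chain carbon has one on both sides.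

For the numbers along the path, unless something else is named, an energy here is an electronic energy at B3LYP-D3(BJ)/def2-SVP in the gas phase and a barrier is counted from the complex of the two partners. The bond orders are of Wiberg's kind, in the IAO basis.

Along the path, the bonds to look at are C8-O3 and N1-C4: the point at 26% of the stretch of the path in which the bonds change has an electronic energy at B3LYP-D3(BJ)/def2-SVP in the gas phase of 7.2 kcal/mol above the complex of the two partners, with 2.29 Å for C8-O3 (bond order 0.12), 2.29 Å for N1-C4 (0.19).

Where does the transition state lie? The transition state is reached at 41% of the stretch of the path in which the bonds change.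

How high is it? The calculation finds a barrier that comes to 9.0 kcal/mol above the complex of the two partners, in electronic energy at B3LYP-D3(BJ)/def2-SVP in the gas phase. A second calculation on that geometry gives a barrier that comes to 9.9 kcal/mol above the complex of the two partners, in electronic energy at ωB97M-V/def2-TZVP//B3LYP-D3(BJ)/def2-SVP in the gas phase.

How far have the two forming bonds changed at that point? The two forming bonds have made 27% of their change in bond order at the transition state, on average: by that measure (under 40% early, over 60% late) it is early; where it lies on the way, in per cent of the stretch, is another measure. The path has a single stage.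

The drawn ring needs C8-O3 and N1-C4 as single bonds, C8-N2 as a double bond and O3-C4 as a single bond. Then, for C8-O3 and N1-C4, the point at 99% of the stretch of the path in which the bonds change has an electronic energy at B3LYP-D3(BJ)/def2-SVP in the gas phase of 33.9 kcal/mol below the complex of the two partners, with 1.38 Å for C8-O3 (bond order 1.01), 1.60 Å for N1-C4 (0.90). At 99% of that stretch the path is not yet at its end: the energy there lies 9.5 kcal/mol above the minimum at the product end of the path. The step has a -43.4 kcal/mol reaction energy between the minima at the two ends of the path, in electronic energy at B3LYP-D3(BJ)/def2-SVP in the gas phase.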